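`[CH:9]#[N+:7][O-:6].CC[C:1](C(F)(F)F)=[O:5]`

One atom separates these two reactions: the hydrogen on C9 of `[CH:9]#[N+:7][O-:6]` becomes a chlorine on C9 of `Cl[C:9]#[N+:7][O-:6]`. Everything else is shared, including the partner `CC[C:1](C(F)(F)F)=[O:5]`, whose C1 bears an ethyl group and a trifluoromethyl group. Before anything can be said about that swap, the step itself has to be read. For the hydrogen member it is drawn as `[CH:9]#[N+:7][O-:6].CC[C:1](C(F)(F)F)=[O:5]>>CC[C@:1]1(C(F)(F)F)[O:6][N:7]=[CH:9][O:5]1`, and for the chloro member as `Cl[C:9]#[N+:7][O-:6].CC[C:1](C(F)(F)F)=[O:5]>>CC[C@@:1]1(C(F)(F)F)[O:6][N:7]=[C:9](Cl)[O:5]1`.

Where does the changed group sit? On C9, an atom that acquires a new bond: C9-O5 forms. At the far end of the same drawing O6-C1 forms, and a ring of five atoms closes. O5-C1 drops to a single bond, and C9-N7, drawn triple on the left, is drawn double on the right. The group on C9 keeps its place in the product ring.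

Three things have to be known, then. Does the swap change the barrier, and by how much? Does it touch the new bond at C9 alone, or the one at C1 as well? And does the step end in the same place for both?

A barrier means something only once its reference is fixed: unless something else is named, an energy here is an electronic energy at ωB97M-V/def2-TZVP on geometries from B3LYP-D3(BJ)/def2-SVP in the gas phase and a barrier is counted from the separated molecules. With that settled, the calculation finds that going from the hydrogen member to the chloro member lowers the barrier in electronic energy above the separated molecules at ωB97M-V/def2-TZVP//B3LYP-D3(BJ)/def2-SVP in the gas phase by 4.7 kcal/mol, from 12.2 kcal/mol to 7.5 kcal/mol. Does the order of the two members stand at the level used for the geometries as well? The barrier in electronic energy above the separated molecules at B3LYP-D3(BJ)/def2-SVP in the gas phase for the chloro member, 5.2 kcal/mol, is lower than that for the hydrogen member, 10.0 kcal/mol.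

A barrier alone names no structure, so the next thing to inspect is each transition state. The changed atom directs attention to C9-O5. How long is it at the saddle point? C9-O5 at the transition state of the chloro member, 2.03 Å, is longer than that bond at the transition state of the hydrogen member, 1.97 Å. Then the bond at C1: within each member, how do the two forming distances stand against each other? C9-O5 at the transition state of the hydrogen member, 1.97 Å, is shorter than O6-C1, 2.11 Å, and O6-C1 at the transition state of the chloro member, 2.11 Å, is longer than C9-O5, 2.03 Å.

Distance is one measure; progress needs a definition of its own: the bond orders are of Wiberg's kind, in the IAO basis, at B3LYP-D3(BJ)/def2-SVP. What then of the O6-C1 distance and the mean progress of the two forming bonds across the pair? The two members are about the same in the O6-C1 distance and the mean share of their change in bond order that the two forming bonds have made, all at the transition state. Is either new bond ahead of the other in the hydrogen member? O6-C1 and C9-O5 are about equally far along at the transition state of the hydrogen member. How evenly do the bonds change in each member? The synchronicity at the transition state of the hydrogen member, 1.00, is larger than that at the transition state of the chloro member, 0.92. And where on the path does the saddle point stand? The transition state is early in both members.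

What remains is the far end of the step, the two products against their starting molecules. There, the calculation has it that the reaction energy in electronic energy between the separate, relaxed molecules of the two sides at ωB97M-V/def2-TZVP//B3LYP-D3(BJ)/def2-SVP in the gas phase for the chloro member, -50.2 kcal/mol, is lower than that for the hydrogen member, -41.5 kcal/mol.

One question is left, the one the pair can answer by counting: does the C9-O5 distance at the transition state go along with the barrier?

In this pair the lower barrier in electronic energy above the separated molecules at ωB97M-V/def2-TZVP//B3LYP-D3(BJ)/def2-SVP in the gas phase goes with the longer C9-O5 distance at the transition state.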